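`CO[C:4]([O:6][CH2:1][C:9](c1cccnc1)=[CH2:3])=[S:2]`

Structures first. C4 carries the methoxy group, a double bond to S2 and a single bond to O6. O6 is bonded to the methylene carbon C1. C1 sits on C9, which carries the pyridine ring and a double bond to the terminal methylene C3.

Drawn out, the step is `CO[C:4]([O:6][CH2:1][C:9](c1cccnc1)=[CH2:3])=[S:2]>>CO[C:4](=[O:6])[S:2][CH2:3][C:9](c1cccnc1)=[CH2:1]`.

The step drawn here, read from left to right, is a concerted [3,3] rearrangement of an O-allylic thiono compound to the S-allylic thiolo compound.

S2-C3 forms and O6-C1 breaks. C4-O6 rises to a double bond and S2-C4 drops to a single bond. C1-C9 rises to a double bond and C9-C3 drops to a single bond. At the transition state the reacting atoms form a ring of six atoms in a chair.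

The forecaster reasoned that the step would trade a weak carbon-sulfur double bond for a strong carbon-oxygen double bond. It thought the new carbon-sulfur single bond would cost only a little against the lost carbon-oxygen single bond. The forecaster concluded that the step should run clearly downhill. The forecaster expected the barrier to be set by partial cleavage of the carbon-oxygen bond and partial formation of S2-C3. It thought the pyridine ring on C9 would stabilise the allylic character of the transition state (probably a mistake, as C9 is the middle carbon of the allyl unit, where the ring is only cross-conjugated) and slightly lower the barrier. It reasoned that the methoxy group would polarise the thiocarbonyl toward attack.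

For the energies, what follows is electronic energy at ωB97M-V/def2-TZVP on geometries from B3LYP-D3(BJ)/def2-SVP in the gas phase wherever nothing else is named, with each barrier counted from the reactant at its lowest located minimum. The calculation gives a barrier of 31.0 kcal/mol in electronic energy above the reactant at its lowest located minimum at ωB97M-V/def2-TZVP//B3LYP-D3(BJ)/def2-SVP in the gas phase. The blind forecast of 23.0 kcal/mol for the barrier in electronic energy above the reactant at its lowest located minimum at ωB97M-V/def2-TZVP//B3LYP-D3(BJ)/def2-SVP in the gas phase came out 8.0 kcal/mol too low.

From where is the barrier counted? The minimum at the reactant end of the path is a starting point of its own. The other count comes to a barrier of 27.6 kcal/mol in electronic energy above the minimum at the reactant end of the path at ωB97M-V/def2-TZVP//B3LYP-D3(BJ)/def2-SVP in the gas phase.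

Next, the level of theory. With the saddle point and the minima on both sides kept as optimised at B3LYP-D3(BJ)/def2-SVP, the barrier in electronic energy above the reactant at its lowest located minimum in the gas phase comes to 26.4 kcal/mol at B3LYP-D3(BJ)/def2-SVP, 25.1 kcal/mol at B3LYP-D3(BJ)/6-31G(d), 32.4 kcal/mol at M06-2X/6-31G(d), 32.9 kcal/mol at ωB97X-D/def2-SVP and 31.0 kcal/mol at ωB97M-V/def2-TZVP. Keeping the functional and swapping the basis, in electronic energy in the gas phase, the change from B3LYP-D3(BJ)/def2-SVP to B3LYP-D3(BJ)/6-31G(d)//B3LYP-D3(BJ)/def2-SVP lowers the barrier, counted from the reactant at its lowest located minimum, by 1.3 kcal/mol. Swapping the functional as well, in electronic energy in the gas phase, the change from B3LYP-D3(BJ)/def2-SVP to M06-2X/6-31G(d)//B3LYP-D3(BJ)/def2-SVP raises the barrier, counted from the reactant at its lowest located minimum, by 6.0 kcal/mol. In the third comparison, in electronic energy in the gas phase, the change from B3LYP-D3(BJ)/def2-SVP to ωB97X-D/def2-SVP//B3LYP-D3(BJ)/def2-SVP raises the barrier, counted from the reactant at its lowest located minimum, by 6.5 kcal/mol.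

Solvent comes last. With the first solvent, going from the gas phase to a conductor-like polarizable continuum model of acetonitrile at B3LYP-D3(BJ)/def2-SVP, in electronic energy, lowers the barrier, counted from the reactant at its lowest located minimum, by 2.1 kcal/mol. In the other model of that solvent, going from the gas phase to the SMD (solvation model based on density) continuum model of acetonitrile at B3LYP-D3(BJ)/def2-SVP, in electronic energy, lowers the barrier, counted from the reactant at its lowest located minimum, by 2.1 kcal/mol. Then the second solvent: going from the gas phase to a conductor-like polarizable continuum model of toluene at B3LYP-D3(BJ)/def2-SVP, in electronic energy, lowers the barrier, counted from the reactant at its lowest located minimum, by 1.1 kcal/mol. And in its other model, going from the gas phase to the SMD (solvation model based on density) continuum model of toluene at B3LYP-D3(BJ)/def2-SVP, in electronic energy, moves the barrier, counted from the reactant at its lowest located minimum, by 1.0 kcal/mol, which counts as about the same.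

Where does the step lead? The step closes with a reaction energy of -12.6 kcal/mol in electronic energy between the minima at the two ends of the path at B3LYP-D3(BJ)/def2-SVP in the gas phase. The path also shows a reaction energy of -14.5 kcal/mol in electronic energy between the minima at the two ends of the path at ωB97M-V/def2-TZVP//B3LYP-D3(BJ)/def2-SVP in the gas phase. The two sides also have a reaction energy of -16.4 kcal/mol in electronic energy between the separate, relaxed molecules of the two sides at ωB97M-V/def2-TZVP//B3LYP-D3(BJ)/def2-SVP in the gas phase. The blind forecast of -13.0 kcal/mol for the reaction energy in electronic energy between the separate, relaxed molecules of the two sides at ωB97M-V/def2-TZVP//B3LYP-D3(BJ)/def2-SVP in the gas phase came out 3.4 kcal/mol too high.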